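What did the forecaster have in front of it? Only the drawn structures, the list of bonds that change, the level and the medium. No number of the calculation. I start from the same place.

The reactant is `CC(C)C/[C:2]([CH3:7])=[N:4]\[OH2+:1]`. O1 carries two hydrogens and the formal positive charge. It hangs on N4. N4 is doubly bonded to C2. C2 holds two carbon groups, the methyl carbon C7 and the isobutyl chain. The products are `CC(C)C[C:2]#[N+:4][CH3:7]` and `[OH2:1]`. I read off the changes one at a time. N4-O1 breaks. C7-C2 breaks. C7-N4 forms. The isobutyl chain stays on C2 on both sides. The positive charge ends on N4 as drawn, and the oxygen leaves as neutral water.

Now the forecast. The forecaster reasoned that water would leave while the methyl group shifts from C2 to N4. It thought a bare cation on nitrogen would cost too much energy, so the methyl shift should trail the departure of water only slightly. The forecaster pictured C7 bridging C2 and N4 at the top of the path. It reasoned that the leaving group already bears the charge, so the bond from nitrogen to oxygen should be well stretched there. The forecaster judged methyl a weak migrating group and a poor bridging group. It expected the bond from C7 to C2 to be substantially but not completely broken. It expected a transition state roughly midway along the path, a central one. The forecaster thought the gas phase would offer nothing to steady the departing water. It reasoned that the charge would sit concentrated on the small carbon-nitrogen unit while the methyl bridges, so the barrier should be moderate and not trivial.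

I move to the calculation, geometry before energy. I take the leaving group. The optimised reactant has N4-O1 at 1.63 Å at the reactant end of the path. The saddle point has N4-O1 at 2.54 Å at the transition state. On this distance, the forecast of 1.90 Å for N4-O1 was 0.64 Å too short.

Next, the migrating methyl. It starts with C7-C2 at 1.51 Å at the reactant end of the path. At the top I find C7-C2 at 1.74 Å at the transition state and C7-N4 at 1.89 Å. The forecast of 1.95 Å for C7-C2 was 0.21 Å too long.

Lengths are one measure. I want to know how far each bond has come. A convention is needed: the bond orders are of Wiberg's kind, in the IAO basis and the charges are IAO charges, at B3LYP-D3(BJ)/def2-SVP. For the oxygen, N4-O1 has made 94% of its change in bond order at the transition state. For the old bond of the methyl group, C7-C2 has made 46% of its change in bond order. For its new bond, C7-N4 has made 40% of its change in bond order. The methyl shift trails the departure of water by more than the forecaster expected. I set the two breaking bonds side by side: the bond order of C7-C2 at the transition state, 0.55, is larger than that of N4-O1, 0.05. The bond between C2 and N4 is the fourth on my list, and the computed structure shows a bond order of 2.23 for C2-N4 at the transition state.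

Where does the charge on the oxygen go? The calculation starts from O1 with a charge of -0.32 e at the reactant end of the path and arrives at O1 with a charge of -0.68 e at the transition state.

I need one figure for the whole set of bonds: on average the three forming and breaking bonds stand at 60% of their change in bond order. As to where the saddle point lies on the path, the blind forecast that the transition state would be central does not hold: the transition state is late.

Only the energy is left. Its convention comes before it: what follows is electronic energy at ωB97X-D/def2-TZVP on geometries from B3LYP-D3(BJ)/def2-SVP in the gas phase wherever nothing else is named, with each barrier counted from the reactant at its lowest located minimum. Across the whole step I find a reaction energy of -37.6 kcal/mol in electronic energy between the separate, relaxed molecules of the two sides at ωB97X-D/def2-TZVP//B3LYP-D3(BJ)/def2-SVP in the gas phase. How high is the climb? The calculation gives a barrier in electronic energy above the reactant at its lowest located minimum at ωB97X-D/def2-TZVP//B3LYP-D3(BJ)/def2-SVP in the gas phase that comes to 5.7 kcal/mol. Against that number, the blind forecast of 20.0 kcal/mol for the barrier in electronic energy above the reactant at its lowest located minimum at ωB97X-D/def2-TZVP//B3LYP-D3(BJ)/def2-SVP in the gas phase was 14.3 kcal/mol too high.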